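I start from the drawing: `[CH:3]#[N+:9][O-:2].O=C1C=C(Br)C(=O)[CH:7]=[CH:8]1>>O=C1C=C(Br)C(=O)[C@H:7]2[CH:3]=[N:9][O:2][C@@H:8]12`. The forecaster reasoned that the double bond C7-C8 should be strongly electron-poor with a carbonyl group on each side. As drawn, from left to right, this step is a 1,3-dipolar cycloaddition of a nitrile oxide to an alkene. Partner A is `[CH:3]#[N+:9][O-:2]`, which bears O2, C3 and N9, and partner B is `O=C1[CH:8]=[CH:7]C(=O)C(Br)=C1`, which bears C7 and C8.

I read the structures atom by atom. C3 carries one hydrogen and a triple bond to N9. N9 has a formal plus charge. O2 has a formal minus charge. Partner B is a six-membered ring with two carbonyl groups across from each other. One ring carbon bears bromine. C7 and C8 each carry one hydrogen and are joined by a double bond. Two bonds form: C3-C7 and O2-C8. A ring of five atoms closes, made of C3, C7, C8, O2 and N9. C3-N9 drops to a double bond. C7-C8 drops to a single bond.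

Back to the forecaster. It expected the bromine on the other double bond to pull further electron density from the ring. The forecaster thought partner A should be a small, electron-rich dipole, and mistook C3 for its more nucleophilic end, which in a nitrile oxide is the oxygen. It reasoned that the carbonyl group next to C7 should be the more electron-poor one. The forecaster inferred that C7 should be the more electrophilic alkene carbon, a mistaken inference, since that carbonyl group activates the far carbon, C8. It expected C3 to bond to C7 ahead of O2 to C8. The forecaster pictured a markedly asynchronous transition state. It expected the C3-C7 distance there to be clearly shorter than the O2-C8 distance.

The height of the barrier came next. The forecaster reasoned that a highly activated alkene and a small dipole should keep the barrier down. It judged that the two carbonyl groups should lower the cost and that counting from a weakly bound complex should add some back. The forecaster pictured both new bonds still long at the saddle point. It thought the ring framework should be only partly pyramidalized there. It concluded that the transition state should be central.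

Now the calculation. I settle the geometry before I touch any energy. Along the path the bonds change in one stage. The optimised saddle point has C3-C7 at 2.13 Å at the transition state. The forecast of 2.15 Å for C3-C7 turned out 0.02 Å too long, which counts as a hit. The other forming bond sits at O2-C8 at 2.32 Å. The forecast of 2.40 Å for O2-C8 turned out 0.08 Å too long, which counts as a hit. For scale I look at the closed ring, with C3-C7 at 1.52 Å at the product end of the path and O2-C8 at 1.46 Å.

Next the bond orders, where the charges are IAO charges and the bond orders are of Wiberg's kind, in the IAO basis, at B3LYP-D3(BJ)/def2-SVP. The saddle point carries a bond order of 0.33 for C3-C7 at the transition state and a bond order of 0.23 for O2-C8. The bonds of the partners have moved as well, with a bond order of 2.13 for C3-N9, a bond order of 1.52 for C7-C8 and a bond order of 1.44 for N9-O2. How far along is that? C3-C7 stands at 34% of its change in bond order, and O2-C8 stands at 25% of its change in bond order. The two forming bonds have made 29% of their change in bond order on average. The blind forecast that the transition state would be central does not hold: the transition state is early.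

Now the frontier orbitals of the two partners. The gap from the HOMO of partner B to the LUMO of partner A at B3LYP-D3(BJ)/def2-SVP, 8.1 eV, is larger than the gap from the HOMO of partner A to the LUMO of partner B at B3LYP-D3(BJ)/def2-SVP, 3.6 eV.

Energies come last, and I fix the convention before the first one. Unless something else is named, barriers are counted from the complex of the two partners and given in electronic energy, in the gas phase, at ωB97M-V/def2-TZVP//B3LYP-D3(BJ)/def2-SVP. Pulling the partners into their saddle-point shapes is the first cost, and the 18.5 kcal/mol of electronic energy to distort partner A, the 4.8 kcal/mol of electronic energy to distort partner B and the electronic interaction energy of -16.6 kcal/mol between them add up to the barrier of 6.7 kcal/mol in electronic energy above the separated molecules at B3LYP-D3(BJ)/def2-SVP in the gas phase. Does a surrounding continuum move that climb? Going from the gas phase to a conductor-like polarizable continuum model of acetonitrile at B3LYP-D3(BJ)/def2-SVP, in electronic energy, raises the barrier, counted from the separated molecules, by 1.1 kcal/mol. Going from the gas phase to a conductor-like polarizable continuum model of toluene at B3LYP-D3(BJ)/def2-SVP, in electronic energy, moves the barrier, counted from the separated molecules, by 0.6 kcal/mol: the two values count as about the same.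

Now the far end of the path. Closing the ring carries a reaction energy that comes to -34.8 kcal/mol in electronic energy between the minima at the two ends of the path at ωB97M-V/def2-TZVP//B3LYP-D3(BJ)/def2-SVP in the gas phase.

Then the climb itself, on the structures I already have. Different functionals can be tried on them. One yields a barrier that comes to 12.6 kcal/mol in electronic energy above the complex of the two partners at PBE0-D3(BJ)/def2-SVP//B3LYP-D3(BJ)/def2-SVP in the gas phase. Another yields a barrier that comes to 17.1 kcal/mol in electronic energy above the complex of the two partners at M06-2X/6-31G(d)//B3LYP-D3(BJ)/def2-SVP in the gas phase. A third yields a barrier that comes to 17.3 kcal/mol in electronic energy above the complex of the two partners at ωB97X-D/def2-TZVP//B3LYP-D3(BJ)/def2-SVP in the gas phase. The convention I fixed yields a barrier that comes to 16.6 kcal/mol in electronic energy above the complex of the two partners at ωB97M-V/def2-TZVP//B3LYP-D3(BJ)/def2-SVP in the gas phase. The blind forecast of 11.0 kcal/mol for the barrier in electronic energy above the complex of the two partners at ωB97M-V/def2-TZVP//B3LYP-D3(BJ)/def2-SVP in the gas phase turned out 5.6 kcal/mol too low.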